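The case turns on one ring carbon. The starting molecule, `C[Si](C)(C)O[C@@H:8]1[CH:5]=[CH:9][C:1]1=O`, is a four-membered carbocycle that holds a ketone and one ring double bond. C8 carries the trimethylsilyloxy group, bound through its oxygen, and one hydrogen. Its two ring neighbours are C1, the carbonyl carbon, and C5, an alkene carbon. C5 shares the ring double bond with C9, and C9 is joined to C1, so the ring closes there. The carbon that bears the silyl ether oxygen and the carbon that bears the ketone oxygen are directly bonded.

One path is drawn as `C[Si](C)(C)O[C@@H:8]1[CH:5]=[CH:9][C:1]1=O>>C[Si](C)(C)O/[CH:8]=[CH:5]/[CH:9]=[C:1]=O`; the other ends in `C[Si](C)(C)O/[CH:8]=[CH:5]\[CH:9]=[C:1]=O`. On both, C1-C8 breaks. In the same step C1-C9 rises to a double bond, C5-C8 rises to a double bond, and C9-C5 drops to a single bond. The ring is gone, and C1 ends up as the central carbon of a ketene unit at the end of an open chain.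

The drawn bonds give no way of telling the two paths apart, and the paths go by the names of their products. In the E-alkene, the oxygen on C8 and the carbon C9 on C5 stand trans across C5-C8; in the Z-alkene they stand cis. The open questions can be put plainly. How far has the breaking bond come at each transition state? How high is each barrier? Do the two transition states differ in their progress? And how do the two products compare?

Take the breaking bond to begin with. By bond order is meant the Wiberg bond order in the IAO basis, at B3LYP-D3(BJ)/def2-SVP. Along the E-alkene path, C1-C8 stands at 55% of its change in bond order at the E-alkene transition state. Along the Z-alkene path, C1-C8 stands at 56% of its change in bond order at the Z-alkene transition state.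

Now the heights of the two saddle points. The setting, unless another is named: electronic energy, ωB97M-V/def2-TZVP//B3LYP-D3(BJ)/def2-SVP, the gas phase; a barrier is measured from the reactant at its lowest located minimum. Set side by side, from the E-alkene path to the Z-alkene path the barrier in electronic energy above the reactant at its lowest located minimum at ωB97M-V/def2-TZVP//B3LYP-D3(BJ)/def2-SVP in the gas phase goes up by 12.7 kcal/mol, from 25.1 kcal/mol to 37.8 kcal/mol. In the calculation, the E-alkene path is favoured over the Z-alkene path, of the paths computed.

What tells the two transition states apart? The progress of the breaking bond is the measure to hand, and the share of its change in bond order that C1-C8 has made at the E-alkene transition state, 55%, and that at the Z-alkene transition state, 56%, are about the same. As for where each saddle point lies on its path, the transition state is central in both paths.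

The end points remain. Both products are open chains of the same atoms, isomers across C5-C8. Between these two, the reaction energy in electronic energy between the reactant and the product, each at its lowest located minimum at ωB97M-V/def2-TZVP//B3LYP-D3(BJ)/def2-SVP in the gas phase on the Z-alkene path, -7.2 kcal/mol, is lower than that on the E-alkene path, -3.2 kcal/mol. Beside the gap in barriers stands a second pair of values: the barrier in electronic energy above the reactant at its lowest located minimum at B3LYP-D3(BJ)/def2-SVP in the gas phase on the Z-alkene path, 34.1 kcal/mol, is higher than that on the E-alkene path, 21.5 kcal/mol.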